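Look first at the groups on the reacting atoms in `N#C[C:4]#[C:1][CH2:3][B:6]1OCCO1.C[CH:8]=[O:9]>>C[C@H:8]([C:4](C#N)=[C:1]=[CH2:3])[O:9][B:6]1OCCO1`. C4 carries the cyano group and stands at one end of the triple bond; C1 stands at the other end and is joined to the methylene carbon C3. C3 carries the boron atom B6, and B6 belongs to a five-membered ring with two oxygens. In the other molecule, C8 carries a methyl group and a hydrogen, and O9 is the carbonyl oxygen. The step drawn here, read from left to right, is a propargylboration of an aldehyde, in which the far end of the triple bond takes the carbonyl carbon over a ring of six. Let us name the two molecules: partner A is `N#C[C:4]#[C:1][CH2:3][B:6]1OCCO1`, which bears C1, C3, C4 and B6, and partner B is `C[CH:8]=[O:9]`, which bears C8 and O9.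

What has to change? C4-C8 forms, B6-O9 forms and C3-B6 breaks. In the drawn product, C1-C3 and C1-C4 are double bonds and O9-C8 is a single bond. You now have three questions. Does all this happen in one go? Which bond moves ahead of the others? And how high is the climb?

Take the first. The path runs in one stage. Now go to the saddle point, where the optimised structure has lengths of 2.21 Å for C4-C8 and 1.50 Å for B6-O9 and 1.84 Å for C3-B6 at the transition state. How do those lengths compare with the ends of the path? The bond to boron begins with a C3-B6 distance of 1.59 Å at the reactant end of the path. The two new bonds end with a C4-C8 distance of 1.54 Å at the product end of the path and a B6-O9 distance of 1.35 Å.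

How far has each bond come? For this question, by bond order is meant the Wiberg bond order in the IAO basis, by charge the IAO charge, at B3LYP-D3(BJ)/def2-SVP. B6-O9 has covered 67% of the way to its product bond order at the transition state. For the other new bond, C4-C8 has covered 31% of the way to its product bond order, and on the breaking side, C3-B6 has covered 40% of the way to its product bond order. As for the sequence, along the path B6-O9 changes before C4-C8, and along the path C3-B6 and C4-C8 change together. Where between the two ends does the saddle point lie? The three forming and breaking bonds have made 46% of their change in bond order on average at the transition state, and this is a central transition state.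

Which partner gives electrons? In the calculation, partner B has given up 0.17 e of charge at the transition state, and partner A has taken up 0.17 e of charge at the transition state.

Now the energy. Energies are given in electronic energy at ωB97M-V/def2-TZVP//B3LYP-D3(BJ)/def2-SVP in the gas phase and a barrier is counted from the separated molecules, unless something else is named. The calculation gives a barrier of 9.5 kcal/mol at ωB97M-V/def2-TZVP//B3LYP-D3(BJ)/def2-SVP in the gas phase, in electronic energy, above the separated molecules. What does it cost to bend each partner into shape? The electronic distortion energy of partner A at B3LYP-D3(BJ)/def2-SVP in the gas phase, 52.5 kcal/mol, is larger than that of partner B, 10.5 kcal/mol. Against that stands an electronic interaction energy of -58.9 kcal/mol between the two distorted partners at the transition state at B3LYP-D3(BJ)/def2-SVP in the gas phase. And where does the step end? You arrive at the product with a -39.9 kcal/mol reaction energy at ωB97M-V/def2-TZVP//B3LYP-D3(BJ)/def2-SVP in the gas phase, in electronic energy, between the separate, relaxed molecules of the two sides.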